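`CC/[CH:6]=[N+:5](/C)[O-:7].C1CC1[C:3]#[CH:9]>>CC[C@H:6]1[N:5](C)[O:7][C:3](C2CC2)=[CH:9]1`

`CC/[CH:6]=[N+:5](/C)[O-:7].CCO[C:3]#[CH:9]>>CCO[C:3]1=[CH:9][C@H:6](CC)[N:5](C)[O:7]1`

The two reactions shown share their class: either one, taken from left to right as drawn, is a 1,3-dipolar cycloaddition of a nitrone to an alkyne.

One group is changed between the two structures: the cyclopropyl member has a cyclopropyl ring on C3, the ethoxy member an ethoxy group on C3. On the left-hand side of each reaction stand two molecules. One is the same nitrone in both members, with a double bond C6-N5, a positive charge on N5 and a negative charge on O7, which is bonded to N5. The other is a terminal alkyne with the triple bond C9-C3, hydrogen on C9 and the changed group on C3. On the right-hand side of each stands one neutral molecule, a ring of five atoms running N5, O7, C3, C9, C6. C6-C9 and O7-C3 are its two new bonds. No bond is gone outright. C6-N5 drops to a single bond, and C9-C3 drops to a double bond. The changed group sits on C3, an atom whose bonds change. On the left-hand side, the cyclopropyl member joins it to C3 through a ring carbon and the ethoxy member through the ethoxy oxygen. On the right-hand side each group has that same attachment, and C3 is a ring atom bonded to O7 and C9.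

The four numbers rest on the structures optimised in the gas phase; reaction energies are ranked with their signs, the more negative being the lower, and not ranked at 1.0 kcal/mol or less apart; right-hand side less left-hand side, taken between the separate, relaxed molecules of the two sides: that is either member's reaction energy; neither the kind of energy nor the level changes: each number is an electronic reaction energy at B3LYP-D3(BJ)/def2-SVP.

In the gas phase the cyclopropyl member shows a reaction energy of -49.5 kcal/mol, the ethoxy member one of -58.7 kcal/mol; the difference comes to 9.2 kcal/mol, and the lower value belongs to the ethoxy member.

For the reaction energy in a conductor-like polarizable continuum model of acetonitrile the calculation returns -44.0 kcal/mol for the cyclopropyl member and -53.4 kcal/mol for the ethoxy member; the difference comes to 9.4 kcal/mol, and the lower value belongs to the ethoxy member.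

The difference, the ethoxy member's reaction energy less the cyclopropyl member's, is what a formal exchange would cost or give: the ethoxy member's reaction forwards together with the cyclopropyl member's backwards.

From the gas phase to the conductor-like model of acetonitrile, +5.5 kcal/mol is the shift of the cyclopropyl member's reaction energy and +5.3 kcal/mol that of the ethoxy member's; the difference reads -9.2 kcal/mol in the gas phase and -9.4 kcal/mol in the conductor-like model of acetonitrile and so changes by 0.2 kcal/mol.

In this class, where 482 pairs of 461 reactions are counted, the median shift of a reaction energy is 5.3 kcal/mol in size, the median change of a difference 0.4 kcal/mol; eight in ten differences change by 0.9 kcal/mol or less; 315 pairs can be ranked in the gas phase, and in the conductor-like model of acetonitrile the ranking is unchanged in 285, reversed in none and lost, as too close, in 30; this pair is one of the pairs counted for the class.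

Looking ahead to the next pair of this class, the difference in the gas phase is kept as the estimate in the conductor-like model of acetonitrile, with 0.9 kcal/mol either way covering eight cases out of ten; of the 315 ranked pairs the ranking survives in 285; single reaction energies are shifted at least twice as much, 5.3 kcal/mol against 0.4 kcal/mol in the median; the accuracy of the continuum model is not what these counts test.

For this pair the rule is off by 0.2 kcal/mol, a miss within the 0.9 kcal/mol that covers eight pairs in ten; in the gas phase as in the conductor-like model of acetonitrile, the lower reaction energy belongs to the ethoxy member.

How often such an estimate holds was counted on some computed cases of the class; for further cases it may hold less often.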